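Bonds to break and bonds to rebuild, by label, in this step: `O=[C:9]1[CH2:7][C:6](c2ccc(F)cc2)=[CH:5][CH2:3][O:8]1>>O=[C:9]=[O:8].Fc1ccc([C:6](=[CH2:7])[CH:5]=[CH2:3])cc1`. The step drawn here, read from left to right, is a retro-hetero-Diels-Alder loss of carbon dioxide from a 3,6-dihydro-2-pyranone to a diene. C7-C9 and C3-O8 are the two bonds that break, and every other change is a change of order among the same atoms.

Reactant first, for my own later reading. `O=[C:9]1[CH2:7][C:6](c2ccc(F)cc2)=[CH:5][CH2:3][O:8]1` is one six-membered ring, a cyclic ester, and going round it I meet C9, C7, C6, C5, C3 and O8. C9 is the carbonyl carbon: it bears an exocyclic oxygen, the ring oxygen O8 and the methylene carbon C7. C7 links C9 to C6. C6 carries the aryl group, a phenyl ring with fluorine para to the attachment point, and it is double-bonded to C5, which bears one hydrogen. C3 is a second methylene carbon, sitting between C5 and O8. C9 and O8 are neighbours in the ring, and the two breaking bonds are the ones leading out of that pair, one from each atom, so the ring comes apart into two molecules.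

Now what is new. The pair leaves as `O=[C:9]=[O:8]`: O8-C9 rises to a double bond, which gives C9 two double bonds to oxygen. The other fragment is the open-chain diene `[CH2:3]=[CH:5][C:6](=[CH2:7])c1ccc(F)cc1`: C7-C6 and C5-C3 each rise to a double bond, and C6-C5 drops to a single bond between them. C7 and C3 are now methylene ends, and C6 keeps the aryl group. No hydrogen changes its carbon, and the fluorine and aryl ring are untouched as drawn.

Electronic energies in the gas phase, barriers from the reactant at its lowest located minimum; both levels on geometries from B3LYP-D3(BJ)/def2-SVP. This step's barrier is 39.3 kcal/mol at B3LYP/def2-SVP and 38.4 kcal/mol at B3LYP-D3(BJ)/def2-SVP: it moves by -0.9 kcal/mol. Its class, 476 steps computed alike, has a median of -1.0 kcal/mol for that change, with eight of ten from -1.7 kcal/mol to -0.1 kcal/mol: this step lies inside that span. For a next step of this class computed alike: add the class's median to the barrier at B3LYP/def2-SVP and allow for 0.9 kcal/mol: so near the sum came to the barrier at B3LYP-D3(BJ)/def2-SVP in eight of ten or more of these steps. This step's own sum, 38.3 kcal/mol, misses its barrier at B3LYP-D3(BJ)/def2-SVP by 0.1 kcal/mol: within the allowance.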